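Which bonds have to be made and broken in `C=[N:7][N:6](C)C.N[CH:9]=[O:8]>>C=[N:7][O:8][CH:9](N)[N:6](C)C`? N6-C9 forms, N7-O8 forms, N6-N7 breaks, and C9-O8 drops to a single bond.

Read the two molecules on the left of the arrow with care. In the first, N7 carries the methylene end by a double bond and is joined by a single bond to N6, which bears two methyl groups. In the second, C9 holds an amino group and the doubly bonded O8. On the right of the arrow the chain runs from the methylene end through N7 and O8 to C9, and C9 bears the amino group and N6 with its two methyl groups. So N7 has exchanged N6 for O8, and N6 has gone over to C9. At the transition state the reacting atoms N6, N7, O8 and C9 form a ring of four atoms.

What has to be known? Three things, at the least. Where along the path does the transition state lie? How high does it stand? Do the bonds change together or one after the other?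

A sceptic fixes the terms in advance: the level is B3LYP-D3(BJ)/def2-SVP in the gas phase and the energies are given in electronic energy, unless something else is named; a barrier is counted from the complex of the two partners. By bond order is meant the Wiberg bond order in the IAO basis, by charge the IAO charge.

With the terms fixed, the things to inspect in the molecule are the distance from N6 to C9, the distance from N7 to O8, and the link N6-N7 itself. Where do these three stand near the start of the stretch in which they change? At 1% of the stretch of the path in which the bonds change the electronic energy at B3LYP-D3(BJ)/def2-SVP in the gas phase is 17.3 kcal/mol above the complex of the two partners, with N6-C9 at 2.20 Å (bond order 0.13), N7-O8 at 2.65 Å (0.00), N6-N7 at 1.36 Å (1.11).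

The next thing to locate is the saddle point. Where on this stretch does it stand? The transition state lies at 60% of the stretch of the path in which the bonds change, and judged by how far the bond changes have come, the transition state is central.

Position is one matter and height another. How high does the transition state stand? The calculation gives a barrier in electronic energy above the complex of the two partners at B3LYP-D3(BJ)/def2-SVP in the gas phase that comes to 77.5 kcal/mol. Beside it stands a barrier in electronic energy above the complex of the two partners at ωB97M-V/def2-TZVP//B3LYP-D3(BJ)/def2-SVP in the gas phase that comes to 80.2 kcal/mol.

Now for the sequence. Is there a stopping place anywhere on the way? The path runs in one stage. Within that single run, do the two new bonds change together, or does one wait for the other? Along the path N7-O8 lags behind N6-C9. How far apart are they? N6-C9 is half changed at 34% of the stretch of the path in which the bonds change, and N7-O8 is half changed at 67% of that stretch.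

The saddle point offers a check on the same pair. Which of the two has come further there? N6-C9 is further along than N7-O8 at the transition state. And the bond that breaks, how does it compare with N7-O8 at that place? At the transition state, N7-O8 is less advanced than N6-N7.

One more place deserves inspection, beyond the transition state. How much of N6-N7 remains there, and how much of N7-O8 has appeared? At 74% of the stretch of the path in which the bonds change the electronic energy at B3LYP-D3(BJ)/def2-SVP in the gas phase is 70.6 kcal/mol above the complex of the two partners, with N6-C9 at 1.47 Å (bond order 0.93), N7-O8 at 1.90 Å (0.66), N6-N7 at 2.15 Å (0.23). The point at 74% of that stretch is not the path's end: its energy stands 45.9 kcal/mol above the minimum at the product end of the path. The step has a reaction energy of 24.7 kcal/mol in electronic energy between the minima at the two ends of the path at B3LYP-D3(BJ)/def2-SVP in the gas phase.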